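For the step `COC(=O)C1(C(=O)OC)CC[C:3](=[O+:7][O-:2])CC1>>COC(=O)C1(C(=O)OC)CC[C:3]2(CC1)[O:7][O:2]2`, what happens at C3-O2 and C3-O7, and what barrier does the calculation give for it?

As drawn, from left to right, this step is a closure of a carbonyl oxide to a dioxirane.

C3-O2 is the one bond that forms. C3-O7 drops to a single bond. No bond is broken in the drawing.

The reactant is built on a six-membered carbon ring. C3 is a member of that ring and stands three ring bonds from the ring carbon that bears two methyl ester groups. Each ester group is joined to that carbon through its carbonyl carbon, and the carbon carries no hydrogen. C3 also carries no hydrogen: its neighbours are two ring methylene groups and O7, to which it is double-bonded. O7 has the formal positive charge and is bonded to C3 and O2. O2 is terminal, is bonded to O7 alone and has the formal negative charge, and the molecule as a whole is neutral. The atoms C3, O7 and O2 make up an open chain, with C3 and O2 as its ends.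

The product has a new three-membered ring of one carbon and two oxygens, and this ring shares one atom with the six-membered ring, a spiro centre. In the product C3 bears both oxygens and the two ring methylene groups, each oxygen is bonded to C3 and to the other oxygen, and no formal charge remains.

The geometries come from B3LYP-D3(BJ)/def2-SVP; the barriers, electronic energies in the gas phase, count from the reactant at its lowest located minimum.

This step's barrier reads 23.8 kcal/mol at M06-2X/def2-TZVP and 21.2 kcal/mol at ωB97M-V/def2-TZVP, a move by -2.6 kcal/mol.

The 32 steps of its class computed alike show -2.5 kcal/mol in the median for that change, eight of ten between -2.8 kcal/mol and -2.3 kcal/mol: this step lies inside that span.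

For a next step computed alike expect the barrier at ωB97M-V/def2-TZVP within 0.3 kcal/mol of its barrier at M06-2X/def2-TZVP plus the class's median: it held in eight of ten or more of these steps.

This step itself: 23.8 kcal/mol at M06-2X/def2-TZVP against 21.2 kcal/mol at ωB97M-V/def2-TZVP, 2.6 kcal/mol apart; with the median added 21.3 kcal/mol, 0.1 kcal/mol apart: within the allowance.

This step belongs to the 32 steps counted.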